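The reactant end of the path holds two molecules, an azide and an alkyne with one terminal hydrogen, and no bond between them is yet drawn. The step as drawn is `COC[N:6]=[N+:3]=[N-:4].COCC[C:7]#[CH:5]>>COCC[c:7]1[n:6](COC)[n:3][n:4][cH:5]1`. The step drawn here, read from left to right, is a 1,3-dipolar cycloaddition of an azide to an alkyne.

In the azide the three nitrogens form a chain, N6, N3, N4. N6 carries the methoxymethyl group, N3 bears the formal positive charge and N4 the formal negative charge. In the alkyne, C7 carries the methoxyethyl chain, C5 carries the hydrogen, and the two carbons share the triple bond. Neither molecule contains a ring as drawn, and the two ether oxygens lie outside the drawn changes.

The drawing calls for two new bonds: N6-C7 forms, and N4-C5 forms. Each joins a nitrogen to a carbon. They link the terminal nitrogen N4 to the terminal alkyne carbon C5, and the substituted nitrogen N6 to the substituted carbon C7, so a five-membered ring closes, with three nitrogens and two carbons. The central nitrogen N3 receives no new bond in the drawing. The methoxymethyl group and the methoxyethyl chain thus stand on neighbouring ring atoms, N6 and C7. C5 keeps its hydrogen, and N3 and N4 carry no substituent. The bonds N6-N3, N3-N4 and C7-C5 remain as links of that ring.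

The path itself is told here through the two new bonds, by their lengths and their orders. The bond orders are of Wiberg's kind, in the IAO basis and the charges are IAO charges. Unless the sentence names something else, read every energy as electronic energy at B3LYP-D3(BJ)/def2-SVP in the gas phase and every barrier as measured from the complex of the two partners.

The pairs to look at are N6 with C7 and N4 with C5. In the calculation, the point at 2% of the stretch of the path in which the bonds change has an electronic energy at B3LYP-D3(BJ)/def2-SVP in the gas phase of 14.1 kcal/mol above the complex of the two partners, with 2.48 Å for N6-C7 (bond order 0.07), 2.48 Å for N4-C5 (0.08).

Where does the transition state lie? 31% of the stretch of the path in which the bonds change lies before the transition state. Judged by how far the bond changes have come at the transition state, 23% on average (under 40% early, over 60% late), the transition state is early; the per cent of the stretch says where it lies on the way, which is another measure.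

How high does it stand? The calculation gives a barrier that comes to 21.4 kcal/mol above the complex of the two partners, in electronic energy at B3LYP-D3(BJ)/def2-SVP in the gas phase. Beside it stands a barrier that comes to 25.0 kcal/mol above the complex of the two partners, in electronic energy at ωB97M-V/def2-TZVP//B3LYP-D3(BJ)/def2-SVP in the gas phase. The path has a single stage.

What lengths and orders do N6-C7 and N4-C5 reach at the close of the stretch? The point at 100% of the stretch of the path in which the bonds change has an electronic energy at B3LYP-D3(BJ)/def2-SVP in the gas phase of 50.9 kcal/mol below the complex of the two partners, with 1.47 Å for N6-C7 (bond order 1.16), 1.38 Å for N4-C5 (1.29). At 100% of that stretch the path is not yet at its end: the energy there lies 12.8 kcal/mol above the minimum at the product end of the path. For the step, the calculation finds a -63.7 kcal/mol reaction energy between the minima at the two ends of the path, in electronic energy at B3LYP-D3(BJ)/def2-SVP in the gas phase.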